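Groups at the reacting atoms come first, read off `CO[C:9](=[CH2:1])[CH2:6][O:4][C:2](OC)=[S:8]>>CO[C:9]([CH2:1][S:8][C:2](OC)=[O:4])=[CH2:6]`: one methoxy group sits on C9 and another on C2. The step drawn here, read from left to right, is a [3,3] rearrangement of an O-allylic thiono compound to the S-allylic thiolo compound, drawn as one step. On the left stands a thionocarbonate: C2 is double-bonded to the sulfur S8 and singly bonded to O4, and O4 is tied through the methylene carbon C6 to C9. C9 is an alkene carbon whose double bond runs to the terminal methylene carbon C1, and with its methoxy group it makes up an enol ether unit. Both C1 and C6 carry two hydrogens each, with no other substituent. On the right stands a thiolocarbonate, also an enol ether, its sulfur S8 tied through C1 to C9. S8-C1 is the new bond on the product side. O4-C6 is gone. S8-C2 drops to a single bond, and C2-O4 rises to a double bond. At the other end of the chain, C9-C1 drops to a single bond, and C6-C9 rises to a double bond, which leaves C6 as the terminal methylene carbon on the right. The geometries come from B3LYP-D3(BJ)/def2-SVP and stay the same at both levels; by reaction energy is meant the difference between the reactant and the product, each at its lowest located minimum; all energies are electronic energies in the gas phase. From M06-2X/def2-TZVP to ωB97M-V/def2-TZVP this step's reaction energy goes from -15.4 kcal/mol to -16.8 kcal/mol; the shift is -1.4 kcal/mol. Among the 344 steps counted for this class, the same change of level shifts the reaction energy by -1.4 kcal/mol in the median, by -1.8 kcal/mol to -1.1 kcal/mol in eight of ten; this step, one of those counted, lies inside that span. For a further step of this class, take 1.4 kcal/mol off the value at M06-2X/def2-TZVP, and the result estimates that step's reaction energy at ωB97M-V/def2-TZVP, give or take 0.4 kcal/mol, as far as that span reaches from the median; such a margin covers the move from one level to the other and says nothing of the error left at the second. On this step -15.4 kcal/mol less 1.4 kcal/mol gives -16.8 kcal/mol, which is the value computed at ωB97M-V/def2-TZVP to the tenth.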